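Which bonds have to be made and broken, and between which labelled atoms, in `C[C:5]1=[C:4](C(=O)C(F)(F)F)[O:7][C:2](=[O:8])[C:6]1=[O:9]>>C[C:5]([C:4](C(=O)C(F)(F)F)=[O:7])=[C:6]=[O:9].[C-:2]#[O+:8]`?

The step drawn here, read from left to right, is a loss of carbon monoxide from a furan-2,3-dione to an alpha-oxoketene.

What does the reactant hold? It is a five-membered ring of four carbons and one oxygen. Going round it, O7 is bonded to C2, C2 to C6, C6 to C5, C5 to C4, and C4 back to O7. C2 and C6 are neighbouring carbonyl carbons: C2 bears O8 and C6 bears O9, each by a double bond outside the ring. C5 and C4 are joined by the one carbon-carbon double bond of the ring.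

What sits at the reacting atoms beyond the ring? C5 carries a methyl group. C4 carries a trifluoroacetyl group, a carbonyl carbon that bears the trifluoromethyl group.

Which bonds are lost? O7-C2 breaks and C2-C6 breaks. These two cuts take C2 with O8 out of the ring. That pair leaves as carbon monoxide, in which C2-O8 is a triple bond, with a formal negative charge on C2 and a formal positive charge on O8. No bond forms between atoms that stood apart in the reactant.

Which of the remaining bonds change? O7-C4 rises to a double bond. C6-C5 rises to a double bond. C5-C4 drops to a single bond. C6-O9 is drawn double on both sides of the arrow.

What is new in the larger product? The ring is gone, and an open chain stands in its place. C6 now bears double bonds to both C5 and O9, the ketene unit, and C4 is a ketone carbon bearing O7, next to the carbonyl of the trifluoroacetyl group.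

Geometries from B3LYP-D3(BJ)/def2-SVP; on them electronic energies in the gas phase, barriers from the reactant at its lowest located minimum.

31.3 kcal/mol at M06-2X/def2-TZVP, 30.9 kcal/mol at ωB97M-V/def2-TZVP: this step's barrier moves by -0.4 kcal/mol between the two.

Of its class 219 steps are computed alike: for them that move has a median of -1.0 kcal/mol, and eight of ten lie between -1.5 kcal/mol and -0.4 kcal/mol: this step lies at the upper edge of that span.

What to allow for on a next step of this class computed alike: 0.6 kcal/mol around the barrier at M06-2X/def2-TZVP with the class's median added, as in eight of ten or more of these steps.

For this step too the sum came within the allowance: 30.3 kcal/mol, 0.6 kcal/mol from its barrier at ωB97M-V/def2-TZVP.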